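`COC(=O)[C:5]1=[CH:2][C@@H:4]2[C@@H](CO)[C@H](C)[C@H:1]1[O:9][C:7]2=O`

Which bonds have to be made and which broken, and where do C4-C7 and C1-O9 come in? Read it off the reaction: `COC(=O)[C:5]1=[CH:2][C@@H:4]2[C@@H](CO)[C@H](C)[C@H:1]1[O:9][C:7]2=O>>COC(=O)[C:5]1=[CH:1][C@@H](C)[C@H](CO)[CH:4]=[CH:2]1.O=[C:7]=[O:9]`. As drawn, from left to right, this step is a retro-Diels-Alder loss of carbon dioxide from the bicyclic adduct of a 2-pyrone and an alkene.

What do you have on the left? The reactant `COC(=O)[C:5]1=[CH:2][C@H:4]2[C:7](=O)[O:9][C@@H:1]1[C@@H](C)[C@@H]2CO` is a bridged lactone, and its core is a six-membered carbon ring. Walk round it: C5, C2, C4, a carbon bearing a hydroxymethyl group, a carbon bearing a methyl group, then C1, which closes back onto C5. C5 carries the methyl ester group and is doubly bonded to C2, a ring carbon with one hydrogen. C1 and C4 face each other across the ring, each with one hydrogen, and a two-atom bridge joins them: C1 bears O9, O9 bears C7, and C7, with its carbonyl oxygen, is tied to C4.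

Now, what has to change? C4-C7 breaks and C1-O9 breaks. The bridge atoms leave as carbon dioxide, `O=[C:7]=[O:9]`, where O9-C7 rises to a double bond. And what is new in the ring? C4-C2 rises to a double bond, C5-C1 rises to a double bond, and C2-C5 drops to a single bond. That gives you the cyclohexadiene `COC(=O)[C:5]1=[CH:1][C@@H](C)[C@H](CO)[CH:4]=[CH:2]1`, in which C1 and C4 each bear one hydrogen and sit in the two new double bonds.

Gas phase, electronic energies, barriers from the reactant at its lowest located minimum; the geometries come from B3LYP-D3(BJ)/def2-SVP. This step's barrier reads 32.1 kcal/mol at B3LYP-D3(BJ)/def2-SVP and 29.3 kcal/mol at B3LYP-D3(BJ)/def2-TZVP, a move by -2.8 kcal/mol. Among the 244 steps of its class computed alike the median move is -2.4 kcal/mol; between -3.0 kcal/mol and -1.9 kcal/mol lie eight of ten: this step lies inside that span. For a next step of this class computed alike, add the class's median to its barrier at B3LYP-D3(BJ)/def2-SVP and allow 0.6 kcal/mol either way for the barrier at B3LYP-D3(BJ)/def2-TZVP: in the class itself that held for eight of ten or more of the steps. If nothing is added, this step's barrier at B3LYP-D3(BJ)/def2-SVP is 2.8 kcal/mol off the one at B3LYP-D3(BJ)/def2-TZVP; the sum with the median, 29.7 kcal/mol, is 0.4 kcal/mol off, within the allowance. The 244 steps counted include this step. With the geometries unchanged, a better level, ωB97M-V/def2-TZVP, gives this step a barrier of 38.1 kcal/mol.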